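Student: How close does a forecast made from the structures alone come to the calculation on this step?

Tutor: Start with what the forecaster could see, and what it could not. It had the two starting structures, the product, the bonds that change, the level and the medium, and it had no number from the calculation. Here is the step: `C[CH:8]=[N+:9]=[N-:7].C[C:3](C)=[CH:2]C1CC1>>C[C@@H:8]1[N:9]=[N:7][C:3](C)(C)[C@H:2]1C1CC1`. As drawn, from left to right, this step is a 1,3-dipolar cycloaddition of a diazo compound to an alkene. Partner A is `C[CH:8]=[N+:9]=[N-:7]`, which bears N7, C8 and N9, and partner B is `C[C:3](C)=[CH:2]C1CC1`, which bears C2 and C3.

Read the drawing patiently before anything else. C8 bonds to C2 and N7 bonds to C3. The product holds a five-membered ring of C8, N9, N7, C3 and C2. C2-C3 drops to a single bond, and so does C8-N9. C3 carries two methyl groups, C2 carries a cyclopropyl ring, and C8 carries one methyl group.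

Now follow the forecaster's thinking. The forecaster judged the alkene electron-rich, which should make it a poor electronic match for the dipole. The forecaster reasoned that the carbon end of the dipole would have to reach C2 beside the cyclopropyl ring. It reasoned that N7 would have to bond to C3 with its two methyl groups, and it expected that bond to be the longer of the two at the saddle point. The forecaster expected C8-C2 to be the shorter forming bond there. It concluded that the electronic mismatch and those methyl groups should both raise the barrier. Both forming bonds should still be long at the saddle point and the alkene double bond only partly broken, so the forecaster pictured an early transition state.

Now let us go through the calculation, one question at a time. Begin with the shape of the path. The path has a single stage. At the transition state the reacting atoms form a ring of five atoms.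

Take the carbon-carbon contact next. The optimised structure has C8-C2 measuring 2.26 Å at the transition state. The forecast of 2.22 Å for C8-C2 proved 0.04 Å too short, which counts as a hit.

The carbon-nitrogen contact comes next, with N7-C3 measuring 2.30 Å. The forecast of 2.55 Å for N7-C3 proved 0.25 Å too long.

For comparison, the finished ring has C8-C2 measuring 1.54 Å at the product end of the path and N7-C3 measuring 1.50 Å.

Lengths alone leave open how far the electrons have moved, so we turn to bond orders. By bond order is meant the Wiberg bond order in the IAO basis, by charge the IAO charge, at B3LYP-D3(BJ)/def2-SVP. The saddle point shows a C8-C2 bond order of 0.33 at the transition state and an N7-C3 bond order of 0.27. The bonds present from the start stand at a C8-N9 bond order of 1.29, a C2-C3 bond order of 1.53 and an N9-N7 bond order of 2.25. C8-C2 has covered 34% of the way to its product bond order, and N7-C3 has covered 29% of the way to its product bond order. The two forming bonds have made 31% of their change in bond order on average. The blind forecast that the transition state would be early holds: the transition state is early.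

As for charge, partner A has given up 0.05 e of charge at the transition state, and partner B has taken up 0.05 e of charge at the transition state.

That leaves the energies. Energies are given in electronic energy at ωB97M-V/def2-TZVP//B3LYP-D3(BJ)/def2-SVP in the gas phase and a barrier is counted from the complex of the two partners, unless something else is named. The energy of the saddle point can be split into the work of bending each partner and the interaction between them. The 19.1 kcal/mol of electronic energy to distort partner A, the 8.9 kcal/mol of electronic energy to distort partner B and the electronic interaction energy of -14.8 kcal/mol between them add up to the barrier of 13.2 kcal/mol in electronic energy above the separated molecules at B3LYP-D3(BJ)/def2-SVP in the gas phase. The electronic distortion energy of partner B at B3LYP-D3(BJ)/def2-SVP in the gas phase, 8.9 kcal/mol, is smaller than that of partner A, 19.1 kcal/mol.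

Once the ring has closed, the calculation arrives at a reaction energy that comes to -38.8 kcal/mol in electronic energy between the minima at the two ends of the path at ωB97M-V/def2-TZVP//B3LYP-D3(BJ)/def2-SVP in the gas phase.

The climb itself remains, and for it the computed path has a barrier of 20.5 kcal/mol in electronic energy above the complex of the two partners at ωB97M-V/def2-TZVP//B3LYP-D3(BJ)/def2-SVP in the gas phase. The blind forecast of 21.0 kcal/mol for the barrier in electronic energy above the complex of the two partners at ωB97M-V/def2-TZVP//B3LYP-D3(BJ)/def2-SVP in the gas phase proved 0.5 kcal/mol too high, which counts as a hit.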